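Start with the two molecules as drawn. The diene `Cl[C:3]([CH:8]=[CH2:1])=[CH2:5]` carries a chlorine on C3, one of its two inner carbons; the other inner carbon, C8, bears only hydrogen, and both ends, C1 and C5, are plain methylene groups. The partner `CC(=O)/[CH:9]=[CH:6]/Cl` has a double bond between C9 and C6, with an acetyl group on C9 and a chlorine on C6, set trans to each other.

In the product `CC(=O)[C@H:9]1[CH2:1][CH:8]=[C:3](Cl)[CH2:5][C@@H:6]1Cl` a six-membered carbon ring has closed. C1-C9 forms and C5-C6 forms, so the methylene end remote from the diene's chlorine is joined to the carbon that bears the acetyl group, and the methylene end next to that chlorine is joined to the chlorinated carbon of the partner. C1-C8 drops to a single bond, C3-C5 drops to a single bond, and C9-C6 drops to a single bond, while C8-C3 rises to a double bond. The chlorine on C3 thus ends up on the ring's remaining double bond.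

At the saddle point the reacting atoms form a ring of six atoms, the diene is s-cis and the approach is exo. That geometry, like those of the minima on both sides, was optimised at B3LYP-D3(BJ)/def2-SVP in the gas phase; every other level named below is a single point on those geometries.

What a synthetic chemist wants to know is plain. How high is the barrier, and what does each level make of the same saddle point? How many kcal/mol lie between one level's answer and the next? A word on conventions comes before any number: energies are given in electronic energy at B3LYP-D3(BJ)/def2-SVP in the gas phase, unless something else is named, and a barrier is counted from the separated molecules.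

For the barrier, on the geometries optimised at B3LYP-D3(BJ)/def2-SVP, the saddle point's and those of the minima on both sides, the barrier in electronic energy above the separated molecules in the gas phase comes to 11.0 kcal/mol at B3LYP-D3(BJ)/def2-SVP, 13.6 kcal/mol at M06-2X/6-31G(d) and 16.9 kcal/mol at M06-2X/def2-TZVP.

Next comes the energy of the whole reaction. At the geometry's own level the result is a reaction energy in electronic energy between the separate, relaxed molecules of the two sides at B3LYP-D3(BJ)/def2-SVP in the gas phase that comes to -47.7 kcal/mol. The second level yields a reaction energy in electronic energy between the separate, relaxed molecules of the two sides at M06-2X/6-31G(d)//B3LYP-D3(BJ)/def2-SVP in the gas phase that comes to -53.3 kcal/mol. With the third level the calculation arrives at a reaction energy in electronic energy between the separate, relaxed molecules of the two sides at M06-2X/def2-TZVP//B3LYP-D3(BJ)/def2-SVP in the gas phase that comes to -46.8 kcal/mol.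

Now the barrier shifts against the geometry's own level, in the same order. Going from B3LYP-D3(BJ)/def2-SVP to M06-2X/6-31G(d)//B3LYP-D3(BJ)/def2-SVP, in electronic energy in the gas phase, raises the barrier, counted from the separated molecules, by 2.6 kcal/mol. Going from B3LYP-D3(BJ)/def2-SVP to M06-2X/def2-TZVP//B3LYP-D3(BJ)/def2-SVP, in electronic energy in the gas phase, raises the barrier, counted from the separated molecules, by 5.9 kcal/mol.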